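`N#Cc1ccc([C:1]2=[C:3](Cl)[CH2:5][O:4][C:8](=O)[CH2:7]2)cc1`

The question is what replacing the 4-cyanophenyl group on C1 by a methoxy group does to the step `N#Cc1ccc([C:1]2=[C:3](Cl)[CH2:5][O:4][C:8](=O)[CH2:7]2)cc1>>N#Cc1ccc([C:1]([C:3](Cl)=[CH2:5])=[CH2:7])cc1.O=[C:8]=[O:4]`.

In `N#Cc1ccc([C:1]2=[C:3](Cl)[CH2:5][O:4][C:8](=O)[CH2:7]2)cc1`, C1 carries the 4-cyanophenyl group and is double-bonded to C3, which carries the chlorine. C3 is joined to the methylene C5, C5 to the ring oxygen O4, O4 to the carbonyl carbon C8, and C8 to the methylene C7, which closes the ring at C1. The methoxy member, `CO[C:1]1=[C:3](Cl)[CH2:5][O:4][C:8](=O)[CH2:7]1`, differs in the group on C1 and nowhere else. C7-C8 breaks, C5-O4 breaks, C7-C1 rises to a double bond, C3-C5 rises to a double bond, O4-C8 rises to a double bond and C1-C3 drops to a single bond. O4 and C8 leave as carbon dioxide. The varied group therefore stands on an atom that has two changing bonds, and that atom is joined directly to C7.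

From these structures, the forecaster reasoned that C5-O4 would stretch ahead of C7-C8. It expected positive charge on the unit C5-C3-C1 and negative charge on the departing fragment. Positive charge would land on the ends C5 and C1. The forecaster argued that a methoxy group on C1 would stabilize that charge directly and lower the barrier. The forecaster thought that the 4-cyanophenyl group would give no such help because its cyano group would pull density away. The forecaster concluded that the methoxy member would have the lower barrier; it also guessed a size for the gap.

Unless something else is named, an energy here is an electronic energy at ωB97M-V/def2-TZVP on geometries from B3LYP-D3(BJ)/def2-SVP in the gas phase, and a barrier is counted from the reactant at its lowest located minimum. The blind forecast that the methoxy member would have the lower barrier holds: the barrier in electronic energy above the reactant at its lowest located minimum at ωB97M-V/def2-TZVP//B3LYP-D3(BJ)/def2-SVP in the gas phase for the methoxy member, 35.8 kcal/mol, is lower than that for the 4-cyanophenyl member, 48.7 kcal/mol. As for the size of the gap, the blind forecast of 3.0 kcal/mol for the gap by which the methoxy member would lie below the other, both barriers taken in electronic energy above the reactant at its lowest located minimum at ωB97M-V/def2-TZVP//B3LYP-D3(BJ)/def2-SVP in the gas phase, came out 9.9 kcal/mol too small. Set side by side, the barrier in electronic energy above the reactant at its lowest located minimum at ωB97M-V/def2-TZVP//B3LYP-D3(BJ)/def2-SVP in the gas phase of the 4-cyanophenyl member lies 12.9 kcal/mol above that of the methoxy member.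

Now the transition states. The bond orders are of Wiberg's kind, in the IAO basis and the charges are IAO charges, at B3LYP-D3(BJ)/def2-SVP. C1 is joined to C7, and the breaking bond at C7 is C7-C8. In the calculation, C7-C8 at the transition state of the 4-cyanophenyl member, 1.77 Å, is longer than that bond at the transition state of the methoxy member, 1.68 Å. The other breaking bond is C5-O4. The two members are about the same in the C5-O4 distance, the charge on C5 and the charge on C8, all at the transition state. Within the 4-cyanophenyl member, C5-O4 is further along than C7-C8 at the transition state of the 4-cyanophenyl member. For the other member, at the transition state of the methoxy member, C5-O4 is further along than C7-C8. On the position along the path, the transition state is central in both members. For the end of the step, the reaction energy in electronic energy between the separate, relaxed molecules of the two sides at ωB97M-V/def2-TZVP//B3LYP-D3(BJ)/def2-SVP in the gas phase for the methoxy member, -3.0 kcal/mol, is lower than that for the 4-cyanophenyl member, 0.9 kcal/mol.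

Two reacting atoms remain. At O4, the charge on O4 at the transition state of the 4-cyanophenyl member, -0.42 e, is more positive than that at the transition state of the methoxy member, -0.46 e. At C7, the charge on C7 at the transition state of the methoxy member, -0.35 e, is more negative than that at the transition state of the 4-cyanophenyl member, -0.31 e.

Which charge at the transition state goes with the barrier in this pair?

In this pair the lower barrier in electronic energy above the reactant at its lowest located minimum at ωB97M-V/def2-TZVP//B3LYP-D3(BJ)/def2-SVP in the gas phase goes with the more negative charge on C7 at the transition state.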